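The groups around the reacting atoms can be read from the reaction as drawn: `c1cc([C@@H]2N[C:1]([C@@H](O)[C@@H](N)C(O)=O)CC2)ccc1C.[CH2:6]=[CH:7]C#N>>[C@@H]1(CC[C@@:1](N1)([C@@H](O)[C@@H](N)C(O)=O)[CH2:6][CH:7]C#N)c1ccc(cc1)C`. The substrate holds a five-membered ring with one nitrogen. C1 has three neighbours: the ring nitrogen, a ring methylene group and a side-chain carbon that bears a hydroxyl group. The next carbon of that chain carries an amino group and a carboxylic acid group. In the acrylonitrile, C7 bears the cyano group and C6 is the methylene end.

In kind, the step is an attack of a carbon radical on an alkene with an acceptor group.

Which bonds change as drawn? C1-C6 forms, and C6-C7 becomes single. In the product, the unpaired electron stands on C7, next to the cyano group.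

How far apart are C1 and C6 at the saddle point, and how much has the alkene bond stretched there? The alkene bond of the acrylonitrile enters with a C6-C7 distance of 1.33 Å at the path's reactant end. The new bond shows C1-C6 measuring 2.31 Å in the transition structure, and the alkene bond beside it has C6-C7 at 1.36 Å at the transition state.

And in the product? The optimised structure shows C1-C6 of length 1.56 Å at the end of the path and C6-C7 at 1.49 Å at the path's product end.

How high is the barrier for this step, and where does the step finish? For the energies, barriers count from the complex of the two partners, as gas-phase free energy (Grimme's treatment of low modes, 1 atm and 298 K). The source of the structures and energies is OrbMol v2 (a neural network potential). The calculation arrives at a 5.1 kcal/mol barrier for the step. Only one starting conformer and arrangement of the partners was followed.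

Its energy balance is a -13.3 kcal/mol reaction energy, from one end of the path to the other. The potential was fitted to ωB97M-V/def2-TZVPD.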